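`C[B:8](C)[CH2:4]/[CH:9]=[CH:1]/c1ccoc1`

B8-C1 and B8-C4 are the two bonds to watch in `C[B:8](C)[CH2:4]/[CH:9]=[CH:1]/c1ccoc1>>C[B:8](C)[C@@H:1](c1ccoc1)[CH:9]=[CH2:4]`. Which of them is present on each side? Read the left side, `C[B:8](C)[CH2:4]/[CH:9]=[CH:1]/c1ccoc1`: boron B8 is bonded to C4, a methylene carbon, and C1 stands two carbons away from it along the chain. Now read the right side, `[CH2:4]=[CH:9][C@@H:1]([B:8](C)C)c1ccoc1`: boron B8 is bonded to C1, and C4 is the methylene end of a vinyl group. So B8-C1 forms and B8-C4 breaks. The step drawn here, read from left to right, is a 1,3-borotropic shift of an allylboron compound.

What happens to the carbons between those two ends? The chain of three carbons runs C4, C9, C1 on both sides of the arrow, and its links stay in place. C4-C9 rises to a double bond, and C9-C1 drops to a single bond. Count what you have in this one step: one bond forms, one breaks, and two change their order.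

What does boron carry? Two methyl groups stay on B8 on both sides of the arrow. With the chain carbon as its third neighbour, B8 has three carbon neighbours in the reactant and three in the product. Neither structure bears a formal charge.

And what sits on the chain? C4 carries two hydrogens on both sides, and C9 carries one hydrogen on both sides. C1 carries one hydrogen and the furan ring, and it keeps both of them through the step. That ring has five atoms, four carbons and one oxygen. Which ring atom makes the link to the chain? It is a carbon with no direct bond to the oxygen: one ring carbon stands between the two. In the reactant, the double bond C9-C1 is drawn with C4 and the furan ring on opposite sides of it. In the product, C1 has four different neighbours, namely B8, C9, the ring carbon and a hydrogen, and the drawing gives it a defined configuration.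

A bond's progress is the share made of its change in Wiberg bond order from end to end of the path; the energies, electronic, in the gas phase, at B3LYP-D3(BJ)/def2-SVP, count from the minimum at the reactant end of the path. 16.2 kcal/mol up to the saddle point, +4.8 kcal/mol from end to end of the path. The saddle point in numbers: B8-C1 1.76 Å (bond order 0.64) and B8-C4 1.96 Å (bond order 0.47). There the two forming and breaking bonds have come 61% of their way on the mean; in its class, 135 steps computed alike, the median is 54% and eight of ten lie between 49% and 59%: this step lies over the upper end of that span. Cut in two at their median reaction energy, +4.5 kcal/mol, these steps part so: the less uphill half has its saddle points at a median of 52%, the other half at 54%: 2 points apart, the less uphill half the less far along, but step by step the tie is weak (a correlation of +0.49 between reaction energy and progress; under +0.50): in this class the two halves do not part clearly; this step is of the more uphill half. Its class beside two others computed alike, in the order of their median reaction energies; each gives that median and the median of how far the bonds have come at the saddle points: a 1,3-dipolar cycloaddition of a nitrile ylide to an alkyne, 69 steps: -89.7 kcal/mol, 17%; a six-electron ring closure of a dienylketene to a cyclohexa-2,4-dienone, 118 steps: -28.6 kcal/mol, 27%; this step's class, 135 steps: +4.5 kcal/mol, 54%. Within 5 points of the median of this step's class: there lie eight of ten or more of its steps, and so much a next step of the class has to allow for.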